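Take the reaction `[CH:2]#[N+:4][NH-:1].Fc1cc(F)cc([C:8]#[N:5])c1>>Fc1cc(F)cc(-[c:8]2[nH:1][n:4][cH:2][n:5]2)c1`. Two bonds have to be made, C2-N5 and N1-C8. Nothing has to be broken: C2 stays joined to N4, N4 stays joined to N1, and C8 stays joined to N5. The step drawn here, read from left to right, is a 1,3-dipolar cycloaddition of a nitrile imine to a nitrile.

What do you see in each partner? In `[CH:2]#[N+:4][NH-:1]`, the carbon C2 carries a hydrogen and a triple bond to N4. N4 holds a positive formal charge and is joined to N1, which holds a hydrogen and a negative formal charge. In `[N:5]#[C:8]c1cc(F)cc(F)c1`, the carbon C8 and the nitrogen N5 make up the cyano group, and C8 stands on a benzene ring with two fluorine atoms.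

Where do the ends of the first partner go? N1 meets C8, and C2 meets N5. Read the atoms round the new ring of `Fc1cc(F)cc(-[c:8]2[n:5][cH:2][n:4][nH:1]2)c1` and you pass C8, N1, N4, C2 and N5, five atoms in all, and the product carries no formal charge. At the saddle point, the reacting atoms form a ring of five atoms.

The saddle point and the minima on both sides were optimised at B3LYP-D3(BJ)/def2-SVP. Every other level you meet in this case is a single point on those geometries. So what barrier does each level give for this one saddle point, and what reaction energy?

For all that you are about to hear, the level is B3LYP-D3(BJ)/def2-SVP in the gas phase and the energies are given in electronic energy, unless something else is named; a barrier is counted from the separated molecules. Your starting number is a barrier of 5.6 kcal/mol in electronic energy above the separated molecules at B3LYP-D3(BJ)/def2-SVP in the gas phase. Next on your list stands a barrier of 10.3 kcal/mol in electronic energy above the separated molecules at B3LYP/def2-SVP//B3LYP-D3(BJ)/def2-SVP in the gas phase. Then you have a barrier of 8.4 kcal/mol in electronic energy above the separated molecules at M06-2X/6-311+G(d,p)//B3LYP-D3(BJ)/def2-SVP in the gas phase. The list closes with a barrier of 10.9 kcal/mol in electronic energy above the separated molecules at ωB97X-D/def2-TZVP//B3LYP-D3(BJ)/def2-SVP in the gas phase.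

Now turn to the two ends of the path. Begin with a -84.5 kcal/mol reaction energy in electronic energy between the separate, relaxed molecules of the two sides at B3LYP-D3(BJ)/def2-SVP in the gas phase. Beside it you can write a -80.1 kcal/mol reaction energy in electronic energy between the separate, relaxed molecules of the two sides at B3LYP/def2-SVP//B3LYP-D3(BJ)/def2-SVP in the gas phase. Then comes a -85.3 kcal/mol reaction energy in electronic energy between the separate, relaxed molecules of the two sides at M06-2X/6-311+G(d,p)//B3LYP-D3(BJ)/def2-SVP in the gas phase. Your last entry is a -85.0 kcal/mol reaction energy in electronic energy between the separate, relaxed molecules of the two sides at ωB97X-D/def2-TZVP//B3LYP-D3(BJ)/def2-SVP in the gas phase.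

How far does each barrier lie from the one at the geometry's own level? Start with the dispersion term, which has its own number: at B3LYP-D3(BJ)/def2-SVP, in electronic energy, the D3(BJ) dispersion term lowers the barrier, counted from the separated molecules, by 4.7 kcal/mol. What about the two remaining levels? Take them in the same order. Set against B3LYP-D3(BJ)/def2-SVP, M06-2X/6-311+G(d,p)//B3LYP-D3(BJ)/def2-SVP raises the barrier, counted from the separated molecules, by 2.8 kcal/mol, both in electronic energy in the gas phase. Finally, set against B3LYP-D3(BJ)/def2-SVP, ωB97X-D/def2-TZVP//B3LYP-D3(BJ)/def2-SVP raises the barrier, counted from the separated molecules, by 5.3 kcal/mol, both in electronic energy in the gas phase.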